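Five atoms make up the ring in which the bonds change, and the labels in `O=S(=O)(c1ccccc1)[CH:1]=[N+:5]=[N-:6].[CH:7]#[CH:9]>>O=S(=O)(c1ccccc1)[C@H:1]1[N:5]=[N:6][CH:9]=[CH:7]1` pick them out: C1, N5 and N6 from the diazo compound, C7 and C9 from the alkyne.

The step drawn here, read from left to right, is a 1,3-dipolar cycloaddition of a diazo compound to an alkyne.

On the left, C1 carries one hydrogen and the phenylsulfonyl group, and a double bond joins it to N5. N5 bears the formal positive charge and N6, at the open end of the chain, the formal negative charge. The alkyne has C7 and C9 joined by a triple bond, with one hydrogen on each carbon. The sulfur stays outside the ring, with its two oxygens and its phenyl ring, and its bonds are drawn alike on both sides.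

On the right, the five atoms stand in one ring, in the sequence C1, N5, N6, C9, C7. Two bonds form: C1-C7 closes one side of the ring and N6-C9 closes the other. C1-N5 drops to a single bond, and C1 is now a ring carbon with four single bonds, to hydrogen, sulfur, N5 and C7. C7-C9 is drawn as a double bond in the ring, and C7 and C9 each keep their hydrogen. N5 and N6 carry no formal charge on this side.

The level is B3LYP-D3(BJ)/def2-SVP in the gas phase, the energies are given in electronic energy and a barrier is counted from the complex of the two partners, unless something else is named. The charges are IAO charges and the bond orders are of Wiberg's kind, in the IAO basis.

Two pairs of atoms are the ones to watch: C1 with C7, and N6 with C9. How far apart do these pairs stand at the opening of the stretch in which the bonds change, and what energy goes with that?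

At 1% of the stretch of the path in which the bonds change, the electronic energy at B3LYP-D3(BJ)/def2-SVP in the gas phase is 10.4 kcal/mol above the complex of the two partners, with C1-C7 at 2.58 Å (bond order 0.06), N6-C9 at 2.66 Å (0.05).

The path runs in one stage. Where does the transition state lie?

The transition state comes at 31% of the stretch of the path in which the bonds change. How high does it stand?

The calculation gives a barrier of 17.9 kcal/mol above the complex of the two partners, in electronic energy at B3LYP-D3(BJ)/def2-SVP in the gas phase. Beside it stands a barrier of 21.1 kcal/mol above the complex of the two partners, in electronic energy at ωB97M-V/def2-TZVP//B3LYP-D3(BJ)/def2-SVP in the gas phase. Is the transition state early or late?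

Early or late is judged here by the bond orders: on average the two forming bonds have come 26% of their way at the transition state (early under 40%, late over 60%), which makes it early; the place on the way, in per cent of the stretch, is a second measure.

In the ring, N5 stands between C1 and N6, and C7 stands between C1 and C9. The same two pairs of atoms come up once more, C1 with C7 on one side and N6 with C9 on the other. What lengths and bond orders do C1-C7 and N6-C9 reach at the close of the stretch, and what energy goes with them?

At 98% of the stretch of the path in which the bonds change, the electronic energy at B3LYP-D3(BJ)/def2-SVP in the gas phase is 43.3 kcal/mol below the complex of the two partners, with C1-C7 at 1.51 Å (bond order 1.02), N6-C9 at 1.58 Å (1.00).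

The point at 98% of that stretch is not the path's end: its energy stands 7.8 kcal/mol above the minimum at the product end of the path. The step as drawn has a reaction energy that comes to -51.1 kcal/mol between the minima at the two ends of the path, in electronic energy at B3LYP-D3(BJ)/def2-SVP in the gas phase.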